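`C[Si](C)(C)O[C:5]1=[CH:9][CH2:3][O:4][S@@:1](=O)[CH2:2]1`

A trimethylsilyloxy group on C5 and a doubly bonded oxygen on S1 are the two substituents that stand out in `C[Si](C)(C)O[C:5]1=[CH:9][CH2:3][O:4][S@@:1](=O)[CH2:2]1>>C[Si](C)(C)O[C:5]([CH:9]=[CH2:3])=[CH2:2].O=[S:1]=[O:4]`. The step drawn here, read from left to right, is a retro-hetero-Diels-Alder loss of sulfur dioxide from a sultine to a diene.

The sultine `C[Si](C)(C)O[C:5]1=[CH:9][CH2:3][O:4][S@@:1](=O)[CH2:2]1` is a ring of six atoms, running C5, C9, C3, O4, S1, C2 and back to C5. C5 and C9 share the one carbon-carbon double bond of the ring. C5 carries the silyl ether oxygen, which makes the ring a silyl enol ether, and C9 carries one hydrogen. C3 is a methylene carbon that links C9 to the ring oxygen O4. C2 is a further methylene carbon that links C5 to S1. Each of these two methylene carbons is therefore bonded to one carbon of the double bond, C2 to C5 and C3 to C9. S1 stands between O4 and C2, bears its further oxygen outside the ring, and is drawn as a stereocentre. The silicon bears three methyl groups, and neither it nor its oxygen takes part in any bond that changes.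

Two bonds break, C2-S1 and C3-O4, one on sulfur and one on oxygen, at the two ends of the O4-S1 link, and the ring is gone. C2-C5 rises to a double bond, C9-C3 rises to a double bond, and C5-C9 drops to a single bond. The diene `[CH2:3]=[CH:9][C:5](=[CH2:2])O[Si](C)(C)C` ends in two methylene carbons, C2 and C3, and has the silyl ether oxygen on C5. O4-S1 rises to a double bond, and S1 now bears two doubly bonded oxygens in sulfur dioxide `O=S=O`.

Geometries from B3LYP-D3(BJ)/def2-SVP; on them electronic energies in the gas phase, barriers from the reactant at its lowest located minimum. At M06-2X/def2-TZVP this step's barrier is 19.6 kcal/mol, at ωB97M-V/def2-TZVP 18.4 kcal/mol: a move by -1.2 kcal/mol. In its class, 105 steps computed alike, the same change comes to -0.4 kcal/mol in the median and to between -1.0 kcal/mol and +0.3 kcal/mol in eight of ten: this step lies under the lower end of that span. The class's median move, -0.4 kcal/mol, is small: what counts on a next step of this class computed alike is the allowance: the barrier at M06-2X/def2-TZVP with the median added came within 0.7 kcal/mol of the barrier at ωB97M-V/def2-TZVP in eight of ten or more of these steps. On this step itself 19.6 kcal/mol with the median added gives 19.2 kcal/mol, 0.8 kcal/mol from the 18.4 kcal/mol at ωB97M-V/def2-TZVP: outside that allowance; without the median added the miss is 1.2 kcal/mol; this step is one of the 105 steps counted.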